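Across `C[CH:6]=[N+:7]=[N-:3].O=[N+]([O-])c1ccc([C:2](c2ccccc2)=[S:8])cc1>>C[C@@H:6]1[N:7]=[N:3][C@@:2](c2ccccc2)(c2ccc([N+](=O)[O-])cc2)[S:8]1`, two bonds have to be made, C6-S8 and N3-C2, and no bond has to be broken outright: C6-N7 and S8-C2 are double on the left as drawn and single on the right.

As drawn, from left to right, this step is a 1,3-dipolar cycloaddition of a diazo compound to a thiocarbonyl group. The other way round in which these two partners could join is not computed here, so this calculation says nothing on which way round is preferred.

Two molecules stand on the left. The first is diazoethane. Its C6 carries a methyl group and one hydrogen and is double-bonded to N7, which is double-bonded in turn to the terminal N3; N7 bears a formal positive charge and N3 a formal negative one. The second is a diaryl thioketone. Its C2 carries a phenyl ring and a second phenyl ring with a nitro group para to C2, and S8 is terminal, bonded to C2 alone. One molecule stands on the right, a five-membered ring of one sulfur, two nitrogens and two carbons, which runs S8, C6, N7, N3, C2 and back to S8. The formal charges on N7 and N3 are gone from this side. C6 now has four different neighbours: the methyl group, its hydrogen, N7 and S8. C2 has four different neighbours as well: S8, N3 and the two aryl rings. Both of these centres are drawn with a defined configuration.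

By reaction energy is meant the difference between the separate, relaxed molecules of the two sides; both levels are run on one set of geometries, from B3LYP-D3(BJ)/def2-SVP; all energies are electronic energies in the gas phase. This step's reaction energy reads -30.0 kcal/mol at M06-2X/def2-TZVP and -34.5 kcal/mol at ωB97M-V/def2-TZVP; the shift is -4.5 kcal/mol. Among the 71 steps counted for this class, the shift has a median of -3.3 kcal/mol, eight of ten from -4.0 kcal/mol to -2.6 kcal/mol; not among those counted, this step lies under that span. With a further step of this class in hand, the reaction energy at ωB97M-V/def2-TZVP is estimated as the one at M06-2X/def2-TZVP less 3.3 kcal/mol, allowing 0.7 kcal/mol, that span's farthest reach from its median; the margin is on the shift between the two levels alone, not on how accurate either level is. Worked on this step, -30.0 kcal/mol less 3.3 kcal/mol makes -33.3 kcal/mol, where ωB97M-V/def2-TZVP gives -34.5 kcal/mol; 1.2 kcal/mol apart, outside the margin.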